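Let's take this step together: `CC/[CH:5]=[CH:6]/COC/[CH:7]=[CH:8]/[CH:1]=[CH2:4]>>CC[C@H:5]1[CH2:4][CH:1]=[CH:8][C@H:7]2COC[C@@H:6]21`. The step drawn here, read from left to right, is an intramolecular Diels-Alder reaction. Which bonds have to be made? Two new ones, C4-C5 and C7-C6, and you will find neither of them in the reactant. Which have to go? No bond breaks outright here. C4-C1, C8-C7 and C5-C6 are double bonds on the left, and each drops to a single bond. C1-C8 rises to a double bond. What is the reactant, then? It is one open-chain molecule, an ether. On one side of the oxygen, a methylene group leads to C7, the start of the diene that runs C7, C8, C1, C4. On the other side, a methylene group leads to C6, which shares its double bond with C5. What sits at the reacting atoms? C4 is a methylene end. C5 carries an ethyl group and one hydrogen. C6 and C7 each carry one hydrogen and one of the two methylene groups beside the oxygen. And the product? You get two rings that share one bond: a six-membered ring of carbon atoms and a five-membered ring holding the oxygen. The shared bond is C7-C6. All energies are electronic energies in the gas phase; each reaction energy is taken between the reactant and the product, each at its lowest located minimum; the two levels differ in how the energy is computed, not in the structures: the geometries are those of B3LYP-D3(BJ)/def2-SVP. For this step the calculation gives a reaction energy of -31.5 kcal/mol at B3LYP-D3(BJ)/def2-SVP and of -25.8 kcal/mol at B3LYP-D3(BJ)/def2-TZVP: the reaction energy shifts by +5.7 kcal/mol. In this class, with 360 steps counted, the shift has a median of +6.1 kcal/mol, eight of ten from +5.0 kcal/mol to +7.9 kcal/mol; this step, one of those counted, lies inside that span. Given a further step of the class, the class's rule gives that step's reaction energy at B3LYP-D3(BJ)/def2-TZVP as the one at B3LYP-D3(BJ)/def2-SVP plus 6.1 kcal/mol, allowing 1.8 kcal/mol, that span's farthest reach from its median; the margin tells how well the one level can stand in for the other in this class, not how accurate either is. Applied to this step, the rule turns -31.5 kcal/mol into -25.4 kcal/mol (plus 6.1 kcal/mol); at B3LYP-D3(BJ)/def2-TZVP the calculation gives -25.8 kcal/mol, a gap of 0.4 kcal/mol, inside the margin. For steps of this kind the more reliable ωB97M-V/def2-TZVP puts the reaction energy about 10 kcal/mol lower than B3LYP-D3(BJ)/def2-TZVP does, which would make it about -36 kcal/mol for this step.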